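`N#Cc1cccc([C:7]#[N+:2][N-:1][C:8](c2ccccc2)=[O:5])c1`

C7-O5 has to be made, and C7-N2, C8-O5 and N1-C8 have to be reworked, in this reaction: `N#Cc1cccc([C:7]#[N+:2][N-:1][C:8](c2ccccc2)=[O:5])c1>>N#Cc1cccc(-[c:7]2[n:2][n:1][c:8](-c3ccccc3)[o:5]2)c1`. The step drawn here, read from left to right, is a ring closure of an N-acyl nitrile imine to a 1,3,4-oxadiazole.

The reactant is a single molecule with an open chain of five atoms, in the order C7, N2, N1, C8, O5. C7 carries a benzene ring, and that ring has a cyano group in the meta position. C7 is triply bonded to N2, which bears the formal positive charge. N1, the next atom along, bears the formal negative charge and has two neighbours, N2 and C8. C8 is a carbonyl carbon: it carries an unsubstituted phenyl group and a double bond to O5. The two ends of the chain are C7 and O5, and the reactant has no bond between them.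

The one bond that forms is C7-O5, and it closes the chain into a ring. C8-O5 drops to a single bond. N1-C8 rises to a double bond. C7-N2 drops from a triple bond to a double bond. The bond between the two nitrogens is drawn single on both sides. No bond breaks in the drawing, and no atom enters or leaves.

The product is a neutral molecule with a new five-membered ring of two carbons, two nitrogens and one oxygen. O5 now bears two carbons, C7 and C8, and the formal charges on N1 and N2 are gone. The cyanophenyl group stays on C7 and the phenyl group stays on C8.

The geometries come from B3LYP-D3(BJ)/def2-SVP; the barriers, electronic energies in the gas phase, count from the reactant at its lowest located minimum. 8.2 kcal/mol at M06-2X/def2-TZVP, 5.0 kcal/mol at ωB97M-V/def2-TZVP: this step's barrier moves by -3.2 kcal/mol between the two. For that change the class's median is -3.3 kcal/mol over 44 steps computed alike; eight of ten lie between -3.6 kcal/mol and -3.2 kcal/mol; this step lies at the upper edge of that span. What to allow for on a next step of this class computed alike: 0.3 kcal/mol around the barrier at M06-2X/def2-TZVP with the class's median added, as in eight of ten or more of these steps. This step's own sum, 4.9 kcal/mol, misses its barrier at ωB97M-V/def2-TZVP by 0.1 kcal/mol: within the allowance.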